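Notes to self on this step: `CC(=O)[N-:3]/[N+:8](C)=[N:5]/C.CO[C:2](C)=[CH2:7]>>CO[C@@:2]1(C)[N:3](C(C)=O)[N:8](C)[N:5](C)[CH2:7]1`.

Left side first. N3 carries the acetyl group and the formal negative charge. N8, the middle atom of the three-nitrogen chain, carries a methyl group and the formal positive charge. N5, at the far end of the chain, carries a methyl group of its own. On the alkene, C2 bears a methoxy group and a methyl group, and C7 is a bare methylene end. The two ends of the nitrogen chain meet the two alkene carbons: N5 goes to the methylene end, and N3 goes to the carbon with the methoxy group. Two bonds form, N5-C7 and N3-C2. N5-N8 drops to a single bond, and so does C7-C2. On the right, the three nitrogens and the two carbons make up a five-membered ring.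

The step drawn here, read from left to right, is a 1,3-dipolar cycloaddition of an azimine to an alkene.

The saddle point has the endo shape, with methyl as the reference group. It and the minima on both sides were optimised at B3LYP-D3(BJ)/def2-SVP, and every other level in these notes is a single point on those geometries. So, what is open? How high is the saddle point? How far does that number differ from level to level? And what happens to the reaction energy?

The level is B3LYP-D3(BJ)/def2-SVP in the gas phase and the energies are given in electronic energy, unless something else is named; a barrier is counted from the separated molecules. The calculation finds a barrier of 5.9 kcal/mol in electronic energy above the separated molecules at B3LYP-D3(BJ)/def2-SVP in the gas phase.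

Now the other levels, one functional after another, and within a functional one basis set after the other. The first single point yields a barrier of 5.1 kcal/mol in electronic energy above the separated molecules at PBE0-D3(BJ)/def2-SVP//B3LYP-D3(BJ)/def2-SVP in the gas phase. Its partner yields a barrier of 11.4 kcal/mol in electronic energy above the separated molecules at PBE0-D3(BJ)/def2-TZVP//B3LYP-D3(BJ)/def2-SVP in the gas phase. The next pair opens with a barrier of 8.7 kcal/mol in electronic energy above the separated molecules at M06-2X/6-31G(d)//B3LYP-D3(BJ)/def2-SVP in the gas phase. It closes with a barrier of 11.4 kcal/mol in electronic energy above the separated molecules at M06-2X/6-311+G(d,p)//B3LYP-D3(BJ)/def2-SVP in the gas phase. The last single point comes out with a barrier of 8.8 kcal/mol in electronic energy above the separated molecules at ωB97X-D/def2-SVP//B3LYP-D3(BJ)/def2-SVP in the gas phase.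

Now the reaction energies, in the same order, starting from the geometry's own level. The starting entry is a reaction energy in electronic energy between the separate, relaxed molecules of the two sides at B3LYP-D3(BJ)/def2-SVP in the gas phase that comes to -43.9 kcal/mol. Then comes a reaction energy in electronic energy between the separate, relaxed molecules of the two sides at PBE0-D3(BJ)/def2-SVP//B3LYP-D3(BJ)/def2-SVP in the gas phase that comes to -51.4 kcal/mol. Its partner has a reaction energy in electronic energy between the separate, relaxed molecules of the two sides at PBE0-D3(BJ)/def2-TZVP//B3LYP-D3(BJ)/def2-SVP in the gas phase that comes to -41.4 kcal/mol. The next pair opens with a reaction energy in electronic energy between the separate, relaxed molecules of the two sides at M06-2X/6-31G(d)//B3LYP-D3(BJ)/def2-SVP in the gas phase that comes to -51.7 kcal/mol. It closes with a reaction energy in electronic energy between the separate, relaxed molecules of the two sides at M06-2X/6-311+G(d,p)//B3LYP-D3(BJ)/def2-SVP in the gas phase that comes to -46.7 kcal/mol. The last entry is a reaction energy in electronic energy between the separate, relaxed molecules of the two sides at ωB97X-D/def2-SVP//B3LYP-D3(BJ)/def2-SVP in the gas phase that comes to -52.6 kcal/mol.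

Back to the barrier, this time as shifts against the geometry's own level, again in the same order. For the first single point, in electronic energy in the gas phase, the change from B3LYP-D3(BJ)/def2-SVP to PBE0-D3(BJ)/def2-SVP//B3LYP-D3(BJ)/def2-SVP moves the barrier, counted from the separated molecules, by 0.8 kcal/mol, which counts as about the same. For its partner, in electronic energy in the gas phase, the change from B3LYP-D3(BJ)/def2-SVP to PBE0-D3(BJ)/def2-TZVP//B3LYP-D3(BJ)/def2-SVP raises the barrier, counted from the separated molecules, by 5.5 kcal/mol. Turning to the next pair, in electronic energy in the gas phase, the change from B3LYP-D3(BJ)/def2-SVP to M06-2X/6-31G(d)//B3LYP-D3(BJ)/def2-SVP raises the barrier, counted from the separated molecules, by 2.8 kcal/mol. To close that pair, in electronic energy in the gas phase, the change from B3LYP-D3(BJ)/def2-SVP to M06-2X/6-311+G(d,p)//B3LYP-D3(BJ)/def2-SVP raises the barrier, counted from the separated molecules, by 5.5 kcal/mol. For the last single point, in electronic energy in the gas phase, the change from B3LYP-D3(BJ)/def2-SVP to ωB97X-D/def2-SVP//B3LYP-D3(BJ)/def2-SVP raises the barrier, counted from the separated molecules, by 2.9 kcal/mol.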